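Two bonds have to be made in `C[N:8]=[N+:7]=[N-:9].CN(C)C(=O)[C:3]#[N:1]>>CN(C)C(=O)[c:3]1[n:8](C)[n:7][n:9][n:1]1`: N8-C3 and N9-N1. Breaking is asked of none as drawn, and N7-N9 and C3-N1 stay as links between the same atoms. The step drawn here, read from left to right, is a 1,3-dipolar cycloaddition of an organic azide to a cyano group. Partner A is `C[N:8]=[N+:7]=[N-:9]`, which bears N7, N8 and N9, and partner B is `CN(C)C(=O)[C:3]#[N:1]`, which bears N1 and C3.

The structures show what surrounds the reacting atoms. N8 carries the methyl group, N7 stands in the middle of the azide chain, and N9 is its terminal atom. C3 carries the carbonyl carbon of the dimethylamide group and is joined to N1 by a triple bond. One new link therefore joins the methyl-bearing nitrogen to the carbon that bears the amide, while the other joins two nitrogens that carry no substituent. The product holds a five-membered ring of one carbon and four nitrogens.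

Several matters remain open. Does the path pass through an intermediate? How long are the new bonds at the saddle point, and how far has each come? Which partner gives up electrons? How high is the climb, and where does the step end?

On the first question, the path runs in one stage. The saddle point has a single imaginary frequency of 410i cm-1, and its optimised structure shows 1.90 Å for N8-C3 and 2.18 Å for N9-N1 at the transition state. The finished ring has N8-C3 measuring 1.36 Å at the product end of the path and N9-N1 measuring 1.34 Å. The motion across the saddle point involves both contacts: N8-C3 makes up 61% of the stretching of the two forming bonds in the imaginary mode, and N9-N1 makes up 39% of the stretching of the two forming bonds in the imaginary mode.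

Lengths alone leave the extent of bonding open. The bond orders are of Wiberg's kind, in the IAO basis and the charges are IAO charges, at B3LYP-D3(BJ)/def2-SVP. The bond order of N8-C3 at the transition state, 0.43, is larger than that of N9-N1, 0.30. In terms of progress, N8-C3 has covered 34% of the way to its product bond order at the transition state, and N9-N1 has covered 23% of the way to its product bond order. What of the two links already present in the partners? The same structure has an N7-N9 bond order of 2.15 and a C3-N1 bond order of 2.45.

Where, then, does this point lie between reactant and product? The two forming bonds have made 28% of their change in bond order on average, with a synchronicity of 0.81 at the transition state. The transition state is early.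

The flow of electrons comes next. Partner A has given up 0.15 e of charge at the transition state, and partner B has taken up 0.15 e of charge at the transition state. Within partner B, the atom to watch is N1, which goes from a charge of -0.20 e on N1 at the reactant end of the path to a charge of -0.29 e on N1 at the transition state.

Only the energies remain. Here the level is ωB97X-D/def2-TZVP//B3LYP-D3(BJ)/def2-SVP in the gas phase, energies are told in electronic energy and a barrier is measured from the complex of the two partners, save where something else is named. The calculation gives a barrier that comes to 28.8 kcal/mol above the complex of the two partners, in electronic energy at ωB97X-D/def2-TZVP//B3LYP-D3(BJ)/def2-SVP in the gas phase. The step closes with a reaction energy of -31.6 kcal/mol between the minima at the two ends of the path, in electronic energy at ωB97X-D/def2-TZVP//B3LYP-D3(BJ)/def2-SVP in the gas phase.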